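Look at what is drawn on the board: `O=[N+]([O-])[c:5]1nc[cH:6][n:3][n:2]1.CC(C)(c1ncco1)[C:7]#[CH:1]>>CC(C)(c1ncco1)[c:7]1[c:5]([N+](=O)[O-])nc[cH:6][cH:1]1.[N:3]#[N:2]`. Which groups sit on the reacting atoms? On the left you have a six-membered ring with three nitrogens. C5 carries the nitro group and stands between N2 and the third ring nitrogen. C6 carries a hydrogen and is bonded to N3. In the alkyne, C1 carries a hydrogen, and C7 carries a carbon bearing two methyl groups and an oxazole ring. What must change? C5-C7 forms, C6-C1 forms, C5-N2 breaks and N3-C6 breaks. N2 and N3 leave as `N#N`, and a ring with one nitrogen remains, with the nitro group still on C5. The step drawn here, read from left to right, is a Diels-Alder reaction of a triazine or pyridazine with an alkyne in which dinitrogen leaves in the same kinetic step. From the saddle point the path followed at this level leads down to the aromatic ring and dinitrogen and passes the bicyclic adduct's geometry without stopping at a minimum.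

How high is the barrier, and from where do you measure it? Take one saddle point and ask what number belongs to it. Unless something else is named, an energy here is an electronic energy at ωB97M-V/def2-TZVP on geometries from B3LYP-D3(BJ)/def2-SVP in the gas phase and a barrier is counted from the separated molecules. For this step the calculation gives a barrier of 21.9 kcal/mol at ωB97M-V/def2-TZVP//B3LYP-D3(BJ)/def2-SVP in the gas phase, in electronic energy, above the separated molecules. Now walk along the kinds of energy. Next comes a barrier of 22.6 kcal/mol at ωB97M-V/def2-TZVP//B3LYP-D3(BJ)/def2-SVP in the gas phase, in electronic energy with zero-point energy, above the separated molecules. Then you reach a barrier of 22.0 kcal/mol at ωB97M-V/def2-TZVP//B3LYP-D3(BJ)/def2-SVP in the gas phase, in enthalpy, above the separated molecules. And free energy? Here you find a barrier of 37.3 kcal/mol at ωB97M-V/def2-TZVP//B3LYP-D3(BJ)/def2-SVP in the gas phase, in free energy (harmonic, 1 atm), above the separated molecules. With the treatment of low modes, the saddle point stands at a barrier of 37.6 kcal/mol at ωB97M-V/def2-TZVP//B3LYP-D3(BJ)/def2-SVP in the gas phase, in free energy (low modes after Grimme, 1 atm), above the separated molecules.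

What about the standard state? A standard state fixes the concentration of a dissolved species to which its free energy refers. The calculation then yields a barrier of 35.4 kcal/mol at ωB97M-V/def2-TZVP//B3LYP-D3(BJ)/def2-SVP in the gas phase, in free energy (harmonic, 1 M), above the separated molecules. Its partner with the low-mode treatment is a barrier of 35.7 kcal/mol at ωB97M-V/def2-TZVP//B3LYP-D3(BJ)/def2-SVP in the gas phase, in free energy (low modes after Grimme, 1 M), above the separated molecules.

Now move the zero. The two partners also form a complex, and you can count from there. From that minimum you find a barrier of 29.5 kcal/mol at ωB97M-V/def2-TZVP//B3LYP-D3(BJ)/def2-SVP in the gas phase, in electronic energy, above the complex of the two partners. The free-energy counterpart is a barrier of 33.0 kcal/mol at ωB97M-V/def2-TZVP//B3LYP-D3(BJ)/def2-SVP in the gas phase, in free energy (harmonic, 1 atm), above the complex of the two partners. Counted from the complex of the two partners the barrier in electronic energy at B3LYP-D3(BJ)/def2-SVP in the gas phase is 11.0 kcal/mol higher than counted from the separated molecules. The depth of the complex is no sharp number here: in a double-zeta basis close partners borrow each other's basis functions, and that lowers both the complex and the transition state by a few kcal/mol against the separated molecules.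

Where does the step lead? The path shows a -96.8 kcal/mol reaction energy at B3LYP-D3(BJ)/def2-SVP in the gas phase, in electronic energy, between the minima at the two ends of the path. The step has a -99.8 kcal/mol reaction energy at ωB97M-V/def2-TZVP//B3LYP-D3(BJ)/def2-SVP in the gas phase, in electronic energy, between the minima at the two ends of the path.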